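Which bonds have to be broken in `C[C:5]1(C)[CH2:1][N:8](c2cccc(Cl)c2)[C:2]1=O>>C[C:5](C)=[CH2:1].O=[C:2]=[N:8]c1cccc(Cl)c1`? You need C5-C2 and C1-N8, the two opposite sides of the ring. The step drawn here, read from left to right, is a [2+2] cycloreversion of a beta-lactam to an alkene and an isocyanate. What do you start from? The reactant is a four-membered ring of C5, C1, N8 and C2. C2 is the carbonyl carbon, with its oxygen outside the ring, and its other ring neighbour is N8, so the ring holds an amide link. What sits on the other ring atoms? N8 bears a phenyl ring with a chlorine at the meta position, C5 bears two methyl groups, and C1 is a methylene carbon. What comes out at the right of the arrow? You get two separate molecules. C5-C1 rises to a double bond, and that bond is new in the alkene, with C1 as its methylene end. N8-C2 rises to a double bond, and in the isocyanate C2 now bears two double bonds, one to its oxygen and one to N8. The geometries come from B3LYP-D3(BJ)/def2-SVP; the barriers, electronic energies in the gas phase, count from the reactant at its lowest located minimum. At B3LYP-D3(BJ)/def2-SVP this step's barrier is 57.5 kcal/mol, at B3LYP-D3(BJ)/def2-TZVP 53.2 kcal/mol: a move by -4.3 kcal/mol. In its class the 46 steps computed alike have a median move of -4.9 kcal/mol; eight of ten moves range from -5.3 kcal/mol to -4.2 kcal/mol: this step lies inside that span. What carries over to a next step computed alike is the barrier at B3LYP-D3(BJ)/def2-SVP plus the class's median, with an allowance of 0.7 kcal/mol, as an estimate of the barrier at B3LYP-D3(BJ)/def2-TZVP: no fewer than eight of ten counted steps lay within the allowance. Taken as it is, this step's barrier at B3LYP-D3(BJ)/def2-SVP misses the one at B3LYP-D3(BJ)/def2-TZVP by 4.3 kcal/mol; adding the median gives 52.6 kcal/mol and leaves 0.6 kcal/mol: within the allowance. This step does not belong to the 46 steps counted.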